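Read as drawn, the diene `CO[C:9]1=[CH:5][CH:1]=[CH:7]C1` is a five-membered carbocycle whose conjugated carbons are C9, C5, C1 and C7. C9 bears a methoxy group and is joined to the ring's methylene carbon; C7, at the other terminus, carries a hydrogen and is joined to that same methylene carbon. The partner `[CH2:2]=[C:4](Br)C=O` has a double bond, C4-C2, in which C4 holds both a bromine atom and a formyl group while C2 is an unsubstituted methylene end. In the product `CO[C@:9]12[CH:5]=[CH:1][C@H:7]([CH2:2][C@@:4]1(Br)C=O)C2` two new bonds appear: C9-C4 forms and C7-C2 forms. C5-C1 rises to a double bond, while C9-C5, C1-C7 and C4-C2 each drop to a single bond. The pairing joins the two substituted carbons, so both C9 and C4 end as carbons without hydrogen, adjacent in a bicyclic frame. The located saddle point has the reacting atoms in a ring of six, and it is described as exo, with the formyl-bearing partner s-cis.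

What the structures leave open is quantitative. How high does this saddle point lie above the two molecules? And how does the answer depend on the method applied to one fixed set of geometries, or on the medium placed around them?

A convention is needed before any value is quoted: unless something else is named, an energy here is an electronic energy at ωB97M-V/def2-TZVP on geometries from B3LYP-D3(BJ)/def2-SVP in the gas phase, and a barrier is counted from the separated molecules. Under that convention, the calculation yields a barrier in electronic energy above the separated molecules at ωB97M-V/def2-TZVP//B3LYP-D3(BJ)/def2-SVP in the gas phase that comes to 7.8 kcal/mol.

That figure is one of several for the same saddle point, for with the saddle point and the minima on both sides kept as optimised at B3LYP-D3(BJ)/def2-SVP, the barrier in electronic energy above the separated molecules in the gas phase comes to -0.1 kcal/mol at B3LYP-D3(BJ)/def2-SVP, -0.9 kcal/mol at B3LYP-D3(BJ)/6-31G(d), 4.0 kcal/mol at B3LYP-D3(BJ)/def2-TZVP, 1.5 kcal/mol at PBE0-D3(BJ)/def2-TZVP and 7.8 kcal/mol at ωB97M-V/def2-TZVP.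

Each alternative can be set against the level at which the geometries were optimised. For the other small basis, in electronic energy in the gas phase, the change from B3LYP-D3(BJ)/def2-SVP to B3LYP-D3(BJ)/6-31G(d)//B3LYP-D3(BJ)/def2-SVP moves the barrier, counted from the separated molecules, by 0.7 kcal/mol, which counts as about the same. With the same functional, in electronic energy in the gas phase, the change from B3LYP-D3(BJ)/def2-SVP to B3LYP-D3(BJ)/def2-TZVP//B3LYP-D3(BJ)/def2-SVP raises the barrier, counted from the separated molecules, by 4.1 kcal/mol. For the other hybrid functional, in electronic energy in the gas phase, the change from B3LYP-D3(BJ)/def2-SVP to PBE0-D3(BJ)/def2-TZVP//B3LYP-D3(BJ)/def2-SVP raises the barrier, counted from the separated molecules, by 1.6 kcal/mol.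

The medium is the remaining variable examined. For the aromatic solvent, going from the gas phase to a conductor-like polarizable continuum model of toluene at B3LYP-D3(BJ)/def2-SVP, in electronic energy, moves the barrier, counted from the separated molecules, by 0.1 kcal/mol, which counts as about the same. With the second model of that solvent, going from the gas phase to the SMD (solvation model based on density) continuum model of toluene at B3LYP-D3(BJ)/def2-SVP, in electronic energy, moves the barrier, counted from the separated molecules, by 0.9 kcal/mol, which counts as about the same. For the nitrile solvent, going from the gas phase to a conductor-like polarizable continuum model of acetonitrile at B3LYP-D3(BJ)/def2-SVP, in electronic energy, moves the barrier, counted from the separated molecules, by 0.2 kcal/mol, which counts as about the same. Finally, going from the gas phase to the SMD (solvation model based on density) continuum model of acetonitrile at B3LYP-D3(BJ)/def2-SVP, in electronic energy, moves the barrier, counted from the separated molecules, by 0.9 kcal/mol, which counts as about the same.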